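`c1cccc([CH2:6][N:8]2[CH2:4][CH2:7][CH2:5][C@H:2]([NH:1]CCN3C(=O)c4c(C3=O)cccc4)[CH2:3]2)c1`

I start with the groups around the ring: a benzyl on N8, and on C2 the amine N1, whose chain ends in a phthalimide. Here is the molecule: `c1cccc([CH2:6][N:8]2[CH2:4][CH2:7][CH2:5][C@H:2]([NH:1]CCN3C(=O)c4c(C3=O)cccc4)[CH2:3]2)c1`. I read the moving part off the labels: the ring C2-C3-N8-C4-C7-C5. The step is a piperidine ring moving out of its chair. I note what carries the numbers. The neural network potential OrbMol v2 yielded both energies and geometries. Now I place the groups. In the chair, N1 on C2 is axial and C6 on N8 is equatorial. Whether this chair is the lower of the two was not computed. The ring sets out as a chair and finishes as a twist-boat.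

The forecaster began from an unstrained carbon ring, where leaving the chair meant crossing a crest with several nearly eclipsed bonds before dropping into a shallow twist-boat well. It reasoned that N8 trimmed that crest a little, since bonds to nitrogen carried fewer eclipsing partners and N8 could flex as the ring moved. It judged the axial N1 on C2 the main influence: contacts with hydrogens on C7 and toward the lone pair side of N8 raised the starting chair, and the twist relieved part of that, narrowing both the barrier and the energy gap. Against this, it weighed a weak pointing of the N1 hydrogen toward the N8 lone pair, a contact that a twist-boat could keep, so little net penalty seemed likely. The benzyl group on N8 was thought roomy enough to swing along. The phthalimide arm looked remote and floppy, able to fold toward the benzyl ring, and it was given little weight in either direction. It therefore settled on a moderate barrier and a twist-boat lying clearly above the start.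

I set that forecast beside the calculation. How far up is the crest? Barriers count from the first minimum, as gas-phase electronic energy. The ring crosses a 10.3 kcal/mol barrier. The path was followed from a single initial conformer. The guess for the barrier, 9.5 kcal/mol, lay 0.8 kcal/mol too low. Then I take the end point. Counted from the start, the final form is 6.3 kcal/mol higher. On end minus start the forecaster gave 4.5 kcal/mol, which is 1.8 kcal/mol too low. Then I read the ring's shape. At the transition state the angle sum at N8 comes to 333°; it is about 335° in the chair and about 335° in the twist-boat. The total pucker of the ring reads 0.61 Å at the saddle, against 0.59 Å in the chair and 0.80 Å in the twist-boat. The potential approximates ωB97M-V with def2-TZVPD. The well holds the ring behind a barrier of 4.0 kcal/mol for the way back. The step stops short of the inverted chair, which was not computed.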